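`[CH2:3]=[NH+:2][CH2-:9].Fc1cccc(C[C:8]#[CH:7])c1`

The ring in which the bonds change has five atoms: N2, C3, C7, C8 and C9. Three of them come from one partner and two from the other, as the drawn reaction has it: `[CH2:3]=[NH+:2][CH2-:9].Fc1cccc(C[C:8]#[CH:7])c1>>Fc1cccc(C[C:8]2=[CH:7][CH2:3][NH:2][CH2:9]2)c1`. The step drawn here, read from left to right, is a 1,3-dipolar cycloaddition of an azomethine ylide to an alkyne.

Start with the left side. In `[CH2:3]=[NH+:2][CH2-:9]` N2 stands between C3 and C9. N2 carries the plus charge, C9 carries the minus charge, and C3-N2 is drawn as a double bond. In `Fc1cccc(C[C:8]#[CH:7])c1` C7 is the end carbon of the triple bond and C8 is its inner carbon. C8 also holds the methylene link to the benzene ring, and that ring has a fluorine on it. On the right side, in `Fc1cccc(C[C:8]2=[CH:7][CH2:3][NH:2][CH2:9]2)c1`, the five atoms form a ring with one double bond, C7-C8, and the charges are gone. Two bonds form, C3-C7 and C9-C8. C3-N2 drops to a single bond, and C7-C8 is triple on the left and double on the right. The arm on C8 stays where it is, so the new ring carries it on a carbon of the double bond, and that carbon is joined to C9.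

For the bonds in this ring, by bond order is meant the Wiberg bond order in the IAO basis. Unless something else is named, barriers are counted from the complex of the two partners and given in electronic energy, in the gas phase, at B3LYP-D3(BJ)/def2-SVP.

The pairs to follow are C3 with C7 and C9 with C8. 1% into the stretch of the path in which the bonds change, the electronic energy at B3LYP-D3(BJ)/def2-SVP in the gas phase stands at 3.8 kcal/mol above the complex of the two partners; C3-C7 is 2.88 Å long (bond order 0.06), C9-C8 is 2.89 Å long (0.05).

Where does the transition state lie? The transition state comes at 30% of the stretch of the path in which the bonds change. In the calculation the climb to it comes out as a barrier of 6.4 kcal/mol at B3LYP-D3(BJ)/def2-SVP in the gas phase, in electronic energy, above the complex of the two partners. Next to it stands a barrier of 6.8 kcal/mol at ωB97M-V/def2-TZVP//B3LYP-D3(BJ)/def2-SVP in the gas phase, in electronic energy, above the complex of the two partners.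

How far have the two new bonds come at the transition state? The two forming bonds have made 20% of their change in bond order at the transition state, on average: by that measure (under 40% early, over 60% late) it is early; where it lies on the way, in per cent of the stretch, is another measure. Does one of the two, C3-C7 or C9-C8, stand further along there? C3-C7 and C9-C8 are about equally far along at the transition state.

Do C3-C7 and C9-C8 change together or one after the other along the stretch? Along the path C3-C7 and C9-C8 change together. Along the path the bonds change in one stage. Where on the stretch does each of them reach the middle of its change? C3-C7 is half changed at 52% of the stretch of the path in which the bonds change, and C9-C8 is half changed at 53% of that stretch.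

Now the same two pairs, C3 with C7 and C9 with C8, past the transition state. 76% into the stretch of the path in which the bonds change, the electronic energy at B3LYP-D3(BJ)/def2-SVP in the gas phase stands at 29.9 kcal/mol below the complex of the two partners; C3-C7 is 1.95 Å long (bond order 0.80), C9-C8 is 1.89 Å long (0.80). From the point at 76% of that stretch the energy has 46.1 kcal/mol yet to fall to the minimum at the product end of the path. For the whole step the calculation gives a reaction energy of -76.0 kcal/mol at B3LYP-D3(BJ)/def2-SVP in the gas phase, in electronic energy, between the minima at the two ends of the path.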